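In `[CH2:3]=[S+:5][O-:6].C[C:8](C)=[CH:7]C(F)F>>C[C:8]1(C)[CH2:3][S:5][O:6][C@H:7]1C(F)F`, the alkene carbon C8 bears two methyl groups, its partner C7 bears one hydrogen and a difluoromethyl group, and the sulfine carbon C3 is a methylene carbon with two hydrogens. The step drawn here, read from left to right, is a 1,3-dipolar cycloaddition of a sulfine (a thiocarbonyl oxide) to an alkene. The left side holds two molecules. The sulfine `[CH2:3]=[S+:5][O-:6]` is a chain of three atoms, C3, S5 and O6, with a double bond between C3 and S5, a formal positive charge on S5 and a formal negative charge on O6. The alkene `C[C:8](C)=[CH:7]C(F)F` has its double bond between C8 and C7. The right side holds one neutral molecule, `C[C:8]1(C)[CH2:3][S:5][O:6][C@H:7]1C(F)F`, a five-membered ring with the atom sequence C8, C3, S5, O6, C7. Two bonds form: C3-C8 joins the methylene end of the sulfine to the carbon with the two methyl groups, and O6-C7 joins the oxygen to the carbon with the difluoromethyl group. C3-S5 drops to a single bond. C8-C7 drops to a single bond. In the product, C8 is bonded to four carbon atoms, and C7, bonded to O6, C8, the difluoromethyl carbon and one hydrogen, is drawn with a defined configuration. A reaction energy is the difference between the separate, relaxed molecules of the two sides; electronic energies in the gas phase are used throughout; the geometries come from B3LYP-D3(BJ)/def2-SVP and stay the same at both levels. This step's reaction energy is -45.4 kcal/mol at B3LYP-D3(BJ)/def2-SVP and -34.5 kcal/mol at ωB97M-V/def2-TZVP; the shift is +10.9 kcal/mol. Over 512 counted steps of this class, the same change of level shifts the reaction energy by +8.1 kcal/mol in the median, by +6.5 kcal/mol to +9.6 kcal/mol in eight of ten; this step, one of those counted, lies over that span. Given a further step of the class, the estimate of the reaction energy at ωB97M-V/def2-TZVP is the value at B3LYP-D3(BJ)/def2-SVP plus 8.1 kcal/mol, with a margin of 1.6 kcal/mol, that span's farthest reach from its median; such a margin covers the move from one level to the other and says nothing of the error left at the second. On this step: -45.4 kcal/mol plus 8.1 kcal/mol gives -37.3 kcal/mol; at ωB97M-V/def2-TZVP the calculation gives -34.5 kcal/mol; the difference, 2.8 kcal/mol, is outside the margin.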